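To find the bonds that have to be made and broken, start from the reaction as drawn, with labels on the reacting atoms: `Cl[C:1](=[CH2:3])[CH:5]=[O:2].C1CO[CH:4]=[CH:7]C1>>Cl[C:1]1=[CH:5][O:2][C@@H:7]2CCCO[C@@H:4]2[CH2:3]1`. The step drawn here, read from left to right, is a hetero-Diels-Alder reaction of a heterodiene with an alkene.

What are the two partners? On the left stands an unsaturated aldehyde with three carbons. Its chain of four atoms, O2, C5, C1 and C3, is the heterodiene: O2 is double-bonded to C5, C5 is singly bonded to C1, and C1 is double-bonded to C3. The alkene is a six-membered ring of five carbons and one oxygen, and its one double bond joins C4 and C7.

So which bonds are new? Two bonds form: C3-C4 and O2-C7. Does any pair of atoms come apart altogether? No, you see none in the drawing; the rest is a change of bond order along the existing links. C3-C1 drops to a single bond, C5-O2 drops to a single bond, C4-C7 drops to a single bond, and C1-C5 rises to a double bond.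

What does this step carry at its reacting atoms? Take the heterodiene. C1 bears the chlorine and still holds it in the product. C3 is a methylene end with two hydrogens. C5 is the aldehyde carbon, with its one hydrogen, and O2 is bonded to C5 alone. Now take the alkene. C4 carries one hydrogen and is bonded to the ring oxygen. C7 carries one hydrogen and is bonded to a ring methylene group. You can see that the two alkene carbons differ: C3 goes to the carbon next to the ring oxygen, and O2 goes to the carbon next to the ring methylene group.

Where does that leave you in the product? C4 and C7 are neighbours, and each is bonded to one oxygen. The old oxygen ring stays whole and shares C4-C7 with a new ring running through C1, C5, O2, C7, C4 and C3. The chlorine sits on C1, at one end of the new double bond to C5.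

At the saddle point the reacting atoms form a ring of six atoms, and the transition state is endo.

Energies are electronic, at B3LYP-D3(BJ)/def2-SVP in the gas phase, counted from the complex of the two partners; how far a bond has come means the share made of its change in Wiberg bond order between the path's two ends. 27.1 kcal/mol is the barrier, -19.5 kcal/mol the reaction energy. The saddle point has C3-C4 at 1.92 Å (bond order 0.53) and O2-C7 at 2.27 Å (bond order 0.26). 41%: so far, on the mean, the two forming bonds have come at the saddle point; over 165 steps of the class, computed alike, the median is 35%, and the middle eight tenths run from 28% to 42%: this step lies at the upper edge of that span, within a point of its end. These steps split at their median reaction energy, -29.0 kcal/mol: the more downhill half has its saddle points at a median of 30%, the other half at 39%: in this class the bonds have come less far at the saddle points of the more downhill steps; this step is of the less downhill half. From class to class: of the 87 classes computed alike, the third whose median reaction energies are the most downhill (-107.9 kcal/mol to -31.5 kcal/mol) has its classes' saddle points at a median of 27%, the middle third 39%, the third at the uphill end (-9.5 kcal/mol to +39.7 kcal/mol) 51%; this step's class, at -29.0 kcal/mol, is of the middle third; for related steps textbooks know this direction, the more downhill the earlier the saddle point, as the Hammond postulate. In 63 of every 100 steps of this step's class the bond that stands in C3-C4's place is further along at the saddle point than the one in O2-C7's, in 0 the other way round; in 37 the two are level or no call can be made; in this step C3-C4 is the further along. In this step's class the bonds have come within 7 points of the class's median in eight of ten or more of the steps: so much to allow for on a next step of the class; less far the more downhill that next step is.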